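`C/[N+:7]([O-:8])=[CH:1]/C1CC1.C/[CH:3]=[CH:2]\CC#N`

Two bonds have to be made, C1-C3 and O8-C2. C1 stays joined to N7 and C3 stays joined to C2, but C1-N7 drops to a single bond and C3-C2 drops to a single bond. N7-O8 is drawn single on both sides. The reaction as drawn is `C/[N+:7]([O-:8])=[CH:1]/C1CC1.C/[CH:3]=[CH:2]\CC#N>>C[N:7]1[O:8][C@H:2](CC#N)[C@H:3](C)[C@H:1]1C1CC1`.

The step drawn here, read from left to right, is a 1,3-dipolar cycloaddition of a nitrone to an alkene.

In the nitrone, N7 carries a formal positive charge, a methyl group and a double bond to C1, while O8 carries a formal negative charge. C1 bears a hydrogen and a three-membered carbon ring. The alkene has its double bond between C2 and C3: C3 bears a methyl group, and C2 bears a methylene end that carries the cyano group. Joining C1 to C3 and O8 to C2 closes a ring of five atoms: N7, O8, C2, C3 and C1. In that ring O8 links N7 to C2, and C3 sits between C2 and C1. The formal charges on N7 and O8 are gone from the drawing of the product. The methyl group on C3 is the reference group for the shape of the transition state, which is endo.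

Two conventions go with the numbers. Here the level is B3LYP-D3(BJ)/def2-SVP in the gas phase, energies are told in electronic energy and a barrier is measured from the complex of the two partners, save where something else is named. Bond orders are Wiberg bond orders in the IAO basis.

What separates C1 from C3, and O8 from C2, close to the reactant end of the stretch in which the bonds change? The point at 4% of the stretch of the path in which the bonds change has an electronic energy at B3LYP-D3(BJ)/def2-SVP in the gas phase of 8.2 kcal/mol above the complex of the two partners, with 2.69 Å for C1-C3 (bond order 0.05), 2.53 Å for O8-C2 (0.06).

Where on this stretch does the transition state lie? The transition state comes at 52% of the stretch of the path in which the bonds change.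

How high does it stand? The calculation finds a barrier that comes to 20.8 kcal/mol in electronic energy above the complex of the two partners at B3LYP-D3(BJ)/def2-SVP in the gas phase. Beside it stands a barrier that comes to 23.5 kcal/mol in electronic energy above the complex of the two partners at ωB97M-V/def2-TZVP//B3LYP-D3(BJ)/def2-SVP in the gas phase.

How far have the two forming bonds come at that saddle point? At the transition state the two forming bonds stand, on average, at 42% of their change in bond order; under 40% counts as early and over 60% as late, so it is central; the per cent of the stretch measures something else, the place on the way. The path has a single stage.

What separates C1 from C3, and O8 from C2, near the close of the stretch? The point at 96% of the stretch of the path in which the bonds change has an electronic energy at B3LYP-D3(BJ)/def2-SVP in the gas phase of 6.6 kcal/mol below the complex of the two partners, with 1.63 Å for C1-C3 (bond order 0.91), 1.59 Å for O8-C2 (0.86). The point at 96% of that stretch is not the path's end: its energy stands 8.4 kcal/mol above the minimum at the product end of the path. The step has a reaction energy that comes to -15.0 kcal/mol in electronic energy between the minima at the two ends of the path at B3LYP-D3(BJ)/def2-SVP in the gas phase.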